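On seeing `c1ccc2c(=O)n(nc(C(NN/[C:1](c3ccc(Br)cc3)=[CH:9]/[CH2:3])=O)c2c1)C(C)C.O(C)C(=O)[CH:7]=[CH2:8]>>O=c1n(nc(c2c1cccc2)C(NN/[C:1](=[CH:9]/[CH2:3][CH2:8][CH:7]C(=O)OC)c1ccc(cc1)Br)=O)C(C)C`, the forecaster reasoned that the substrate was an allyl-type radical with its spin shared between C3 and C1. The drawing shows an addition of a carbon radical to an alkene bearing an acceptor group. As drawn, the substrate has its radical centre on the terminal C3, joined through C9 to C1, and C1 bears the bromophenyl ring and the hydrazide nitrogen. In the methyl acrylate, C7 bears the ester group and C8 is the methylene end. C3-C8 forms, C8-C7 turns into a single bond, and the product is drawn with its radical centre on C7.

The forecaster argued that the aryl ring and the nitrogen lone pair would extend the delocalisation and make the attacking radical very stable. It reasoned that forming the new bond would cost all of this stabilisation, and that the product would gain only the lesser stabilisation of a radical next to an ester group. The step should therefore be only moderately exothermic, and that should raise the barrier. Two factors should work in the other direction. The forecaster expected polar charge transfer from an electron-rich radical to a good acceptor to stabilise the transition state. Attack at a methylene end should add almost no cost, because the hydrazide and aryl groups should sit far from the reacting centre. The forecaster assumed that tightening the two partners into the transition state would add a further free-energy cost through lost soft modes. For C3-C8, the forecaster reasoned that the low exothermicity would put the transition state slightly later than for reactive alkyl radicals, and it argued that polar assistance would offset this.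

For the calculated values, gas-phase free energy (low modes treated after Grimme, at 298 K and 1 atm) is meant, measured from the partners' complex. The source of both geometries and energies is OrbMol v2 (a neural network potential). The addition has a barrier of 15.7 kcal/mol, and the blind forecast of 14.0 kcal/mol for the barrier was 1.7 kcal/mol too low. The step also carries a reaction energy of -6.0 kcal/mol between the path's two minima. A single conformer and arrangement of the partners was followed, and a lower one may exist.

The geometry concerns C8-C7, C9-C3 and C1-C9 as well as the new bond. The calculation finds a C8-C7 length of 1.32 Å at the reactant end of the path, C9-C3 at 1.36 Å at the reactant end and C1-C9 at 1.40 Å at the start of the path. Next come C8-C7 at 1.37 Å at the transition state, C9-C3 at 1.42 Å at the transition state and C1-C9 at 1.35 Å at the transition state. Then come C8-C7 at 1.48 Å at the path's end, C9-C3 at 1.50 Å at the product end and C1-C9 at 1.33 Å at the product end. The new bond appears as C3-C8 at 1.55 Å at the path's product end. The same bond shows C3-C8 at 2.14 Å at the saddle point, and the guess of 2.25 Å for C3-C8 ended up 0.11 Å too long. The potential imitates ωB97M-V in def2-TZVPD.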